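Start where the forecaster started. It could see the structures, the bonds that change, the level, the medium and what was asked. It could see no number of the calculation. Here is the step as drawn: `CC(C)C[C:3]1=[C:7](C#N)[C@@H:8]2O[C@H:2]1[CH:4]=[CH:9]2>>CC(C)C[c:3]1[c:7](C#N)[cH:8]o[cH:2]1.[CH:9]#[CH:4]`.

As drawn, from left to right, this step is a retro-Diels-Alder loss of an alkyne from a 7-oxanorbornadiene to a furan.

What can you read off the drawing? In the reactant `CC(C)C[C:3]1=[C:7](C#N)[C@H:8]2[CH:9]=[CH:4][C@@H:2]1O2`, C2 and C8 are the two bridgehead carbons, and the oxygen links them. C3 and C7 are joined by one double bond, and C4 and C9 by the other. C3 carries the isobutyl group, and C7 carries the cyano group. Which bonds must go? C8-C9 and C2-C4 break. C4 and C9 leave as `C#C`. The five-membered ring that holds the oxygen stays behind as `CC(C)Cc1cocc1C#N`.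

What would you guess from that alone? The forecaster reasoned that the new furan ring would pay for part of the climb, but that a bare two-carbon fragment would be a poor thing to expel. The forecaster judged that a figure for the barrier would come from weighing those two pulls against each other. Where along the path should the saddle point lie? The forecaster reasoned that two breaking bonds and an uphill product side would put it late. And the two bonds? The forecaster argued that the cyano group on C7 would help C8 as C8-C9 stretched (probably a mistake, as that group sits on the middle carbon of the developing allyl unit and is better placed to help C2, through the C3-C7 double bond), and that C2 would get less help from the alkyl group on its neighbour C3. It expected C8-C9 to be a little longer than C2-C4 at the saddle point.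

Now the calculation. Begin at the reactant end of the path, which has C8-C9 measuring 1.55 Å at the reactant end of the path and C2-C4 measuring 1.55 Å. Then go to the saddle point, where the optimised structure has C8-C9 measuring 2.10 Å at the transition state. The forecast of 2.27 Å for C8-C9 was 0.17 Å too long. For its partner the structure has C2-C4 measuring 2.23 Å. The forecast of 2.18 Å for C2-C4 was 0.05 Å too short, which counts as a hit. C2-C4 at the transition state, 2.23 Å, is longer than C8-C9, 2.10 Å. The guess that C8-C9 would be the longer of the two does not hold.

What is the motion across the saddle point? The optimised structure has a single imaginary frequency of 560i cm-1. Of the stretching of the two breaking bonds in the imaginary mode, C8-C9 makes up 56%.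

Now turn from geometry to the electrons, with a word on terms: by bond order is meant the Wiberg bond order in the IAO basis, by charge the IAO charge, at B3LYP-D3(BJ)/def2-SVP. At the saddle point the two breaking bonds carry a C8-C9 bond order of 0.41 at the transition state and a C2-C4 bond order of 0.36. Inside the ring the structure shows a C8-C7 bond order of 1.23, a C3-C2 bond order of 1.31 and a C7-C3 bond order of 1.41. Between the departing carbons you find a C4-C9 bond order of 2.49. How far along does that put each breaking bond? C8-C9 has made 58% of its change in bond order. C2-C4 has made 64% of its change in bond order. On average the two breaking bonds stand at 61% of their change in bond order. On the position of the saddle point, the blind forecast that the transition state would be late holds: the saddle point is late. Along the path the bonds change in one stage.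

How high is the climb, then? Barriers are counted from the minimum at the reactant end of the path; unless something else is named they are given in electronic energy, in the gas phase, at ωB97M-V/def2-TZVP//B3LYP-D3(BJ)/def2-SVP. Between the two ends of the path the calculation has a reaction energy of 16.5 kcal/mol in electronic energy between the minima at the two ends of the path at ωB97M-V/def2-TZVP//B3LYP-D3(BJ)/def2-SVP in the gas phase. Does a continuum treatment of the surroundings move the barrier? Going from the gas phase to a conductor-like polarizable continuum model of acetonitrile at B3LYP-D3(BJ)/def2-SVP, in electronic energy, moves the barrier, counted from the reactant at its lowest located minimum, by 0.5 kcal/mol, which counts as about the same. Going from the gas phase to the SMD (solvation model based on density) continuum model of acetonitrile at B3LYP-D3(BJ)/def2-SVP, in electronic energy, raises the barrier, counted from the reactant at its lowest located minimum, by 1.7 kcal/mol. Now the barrier itself, level by level: the barrier in electronic energy above the minimum at the reactant end of the path in the gas phase, always with the saddle point and the minima on both sides as optimised at B3LYP-D3(BJ)/def2-SVP, comes to 38.5 kcal/mol at B3LYP-D3(BJ)/def2-SVP, 41.3 kcal/mol at B3LYP/6-31G(d), 44.3 kcal/mol at PBE0-D3(BJ)/def2-SVP, 44.1 kcal/mol at ωB97X-D/def2-TZVP and 43.3 kcal/mol at ωB97M-V/def2-TZVP. The blind forecast of 37.0 kcal/mol for the barrier in electronic energy above the minimum at the reactant end of the path at ωB97M-V/def2-TZVP//B3LYP-D3(BJ)/def2-SVP in the gas phase was 6.3 kcal/mol too low.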